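A difluoromethyl group, a chlorine atom and two carbonyl groups sit on the ring carbons of the reactant in the reaction as drawn, `FC(F)[C:9]1=[C:1](Cl)[C:8](=[O:6])[C:7](=[O:5])[O:10]1>>[O+:5]#[C-:7].FC(F)[C:9](=[O:10])[C:1](Cl)=[C:8]=[O:6]`. As drawn, from left to right, this step is a loss of carbon monoxide from a furan-2,3-dione to an alpha-oxoketene. The reactant, `[O:5]=[C:7]1[O:10][C:9](C(F)F)=[C:1](Cl)[C:8]1=[O:6]`, is a five-membered ring of four carbons and one oxygen, with C9, C1, C8, C7 and O10 in that order around it. C9 bears the difluoromethyl group and is joined to O10 by a single bond and to C1 by a double bond. C1 bears the chlorine atom. C8 stands between C1 and C7 and bears the carbonyl oxygen O6. C7 stands between C8 and the ring oxygen O10 and bears the carbonyl oxygen O5. The two carbonyl carbons are therefore direct neighbours in the ring. Two ring bonds break, O10-C7 and C7-C8, and both end at C7, so the ring opens and C7 leaves with O5 attached. C7-O5 rises to a triple bond in the small product, `[C-:7]#[O+:5]`, which is drawn with a formal negative charge on C7 and a formal positive charge on O5. The other product, `[O:6]=[C:8]=[C:1](Cl)[C:9](=[O:10])C(F)F`, is an open chain. In the same step, O10-C9 rises to a double bond, C1-C9 drops to a single bond and C8-C1 rises to a double bond. C9 now bears a carbonyl oxygen, and C8 is the ketene carbon, doubly bonded to both C1 and O6. The chlorine atom and the difluoromethyl group stay on C1 and C9. Counted from the reactant at its lowest located minimum: electronic energies, gas phase, geometries from B3LYP-D3(BJ)/def2-SVP throughout. Between B3LYP/def2-SVP and B3LYP-D3(BJ)/def2-SVP this step's barrier moves by -0.6 kcal/mol: from 29.2 kcal/mol to 28.6 kcal/mol. Over 219 steps of the class, computed alike, that change has a median of -0.5 kcal/mol; its middle eight tenths run from -1.0 kcal/mol to -0.2 kcal/mol: this step lies inside that span. The class's median move, -0.5 kcal/mol, is small: what counts on a next step of this class computed alike is the allowance: the barrier at B3LYP/def2-SVP with the median added came within 0.5 kcal/mol of the barrier at B3LYP-D3(BJ)/def2-SVP in eight of ten or more of these steps. Held against this step: the sum, 28.7 kcal/mol, lies 0.1 kcal/mol from the barrier at B3LYP-D3(BJ)/def2-SVP, 28.6 kcal/mol: inside the allowance.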